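Which bonds change in the step `C1CC12[CH:1]=[CH:3][CH:6]=[CH:5]2.C[C:7](C1CC1)=[S:9]>>C[C@@:7]1(C2CC2)[C@H:1]2C3(CC3)[C@H:5]([CH:6]=[CH:3]2)[S:9]1`, and where does this step stand within its class? As drawn, from left to right, this step is a hetero-Diels-Alder reaction of a diene with a thiocarbonyl compound.

Two bonds have to form, C1-C7 and C5-S9, and no bond breaks. C7-S9 drops to a single bond. C1-C3 and C6-C5 each drop to a single bond, and C3-C6 rises to a double bond.

The diene `[CH:3]1=[CH:1]C2([CH:5]=[CH:6]1)CC2` is a five-membered ring of carbon atoms. Its one unlabelled ring carbon links C1 and C5 and is also a member of a cyclopropane ring, and the two rings share this one spiro atom. C1 and C5 are the ends of the diene, and each carries one hydrogen. In the thiocarbonyl compound `C[C:7](=[S:9])C1CC1`, C7 bears a methyl group and a cyclopropyl group beside its double bond to S9.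

The product `C[C@:7]1(C2CC2)[S:9][C@H:5]2[CH:6]=[CH:3][C@@H:1]1C21CC1` is bicyclic: a six-membered ring of C1, C3, C6, C5, S9 and C7, bridged across C1 and C5 by the spiro carbon. In it, C7 is bonded to the methyl group, the cyclopropyl group, C1 and S9, and S9 is a ring sulfur between C7 and C5. The product is drawn with a defined configuration at C1, C5 and C7.

All energies are electronic energies in the gas phase; each reaction energy is taken between the separate, relaxed molecules of the two sides; one set of geometries, optimised at B3LYP-D3(BJ)/def2-SVP, serves both levels. This step's reaction energy is -18.2 kcal/mol at B3LYP-D3(BJ)/def2-SVP and -21.6 kcal/mol at ωB97M-V/def2-TZVP; that is a shift of -3.4 kcal/mol. Within the class, over 160 counted steps, the shift has a median of -3.8 kcal/mol, eight of ten from -5.9 kcal/mol to -1.6 kcal/mol; among those counted, this step lies inside that span. For a further step in this class, take 3.8 kcal/mol off the value at B3LYP-D3(BJ)/def2-SVP, and the result estimates that step's reaction energy at ωB97M-V/def2-TZVP; 2.2 kcal/mol is the margin (how far that span reaches from its median); what the margin covers is the shift's spread among the counted steps, not the error of either level; in this class the margin exceeds half of the median shift (2.2 kcal/mol against 3.8 kcal/mol): eight of ten counted steps shift the same way, by anything from -5.9 kcal/mol to -1.6 kcal/mol, so the rule gives the direction rather than the size. Worked on this step, -18.2 kcal/mol less 3.8 kcal/mol makes -22.0 kcal/mol, against -21.6 kcal/mol at ωB97M-V/def2-TZVP, 0.4 kcal/mol away, inside the margin; taken over unchanged, the value at B3LYP-D3(BJ)/def2-SVP would lie 3.4 kcal/mol from the one at ωB97M-V/def2-TZVP.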